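The bonds to be made and broken in `CO[C:5](=[S:1])[O:4][c:3]1ccc(Oc2ccccc2)cc1>>CO[C:5]([S:1][c:3]1ccc(Oc2ccccc2)cc1)=[O:4]` are C3-S1, which forms, and C3-O4, which breaks.

The step drawn here, read from left to right, is a 1,3 shift of an aryl group from oxygen to sulfur in O-aryl thiono compounds.

The reactant is a thionocarbonate in which carbon C5 carries a methoxy group, a double bond to sulfur S1 and a single bond to oxygen O4. O4 in turn links C5 to C3, a carbon of a benzene ring. On that ring the carbon para to C3 bears a phenoxy group, whose oxygen joins a second, unsubstituted benzene ring. C3 itself carries no hydrogen: its three neighbours are two ring carbons and O4. S1 has C5 as its sole neighbour and stands three bonds from C3, along the chain through O4 and C5. No formal charge stands on any atom of either structure. The bonds at C5 change as well in the drawing: O4-C5 rises to a double bond and C5-S1 drops to a single bond. The product is a thiocarbonate: C3 now bears S1, S1 links the ring to C5, and C5 bears O4 as a carbonyl oxygen beside its methoxy group.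

The geometries come from B3LYP-D3(BJ)/def2-SVP; the barriers, electronic energies in the gas phase, count from the reactant at its lowest located minimum.

Between B3LYP-D3(BJ)/def2-SVP and ωB97M-V/def2-TZVP this step's barrier moves by +1.5 kcal/mol: from 44.7 kcal/mol to 46.2 kcal/mol.

The median move among 253 steps of its class computed alike is +1.6 kcal/mol; eight of ten are found in the span from +1.0 kcal/mol to +2.2 kcal/mol: this step lies inside that span.

What carries over to a next step computed alike is the barrier at B3LYP-D3(BJ)/def2-SVP plus the class's median, with an allowance of 0.6 kcal/mol, as an estimate of the barrier at ωB97M-V/def2-TZVP: no fewer than eight of ten counted steps lay within the allowance.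

Taken as it is, this step's barrier at B3LYP-D3(BJ)/def2-SVP misses the one at ωB97M-V/def2-TZVP by 1.5 kcal/mol; with the median added it reads 46.3 kcal/mol and misses by 0.1 kcal/mol: within the allowance.

This step belongs to the 253 steps counted.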